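The path starts at the reactant end, where the two partners share no bond, and the reaction as drawn is `O=c1o[cH:2][cH:9][cH:4][cH:5]1.N#C/[CH:1]=[CH:3]/Cl>>N#C[C@H:1]1[C@@H:5]2C(=O)O[C@@H:2]([CH:9]=[CH:4]2)[C@@H:3]1Cl`. The step drawn here, read from left to right, is a Diels-Alder reaction of a 2-pyrone with an alkene. The left-hand partner `O=c1[cH:5][cH:4][cH:9][cH:2]o1` is a six-membered ring that holds one oxygen atom and a carbonyl group side by side. Read around that ring, C2 is bonded to the ring oxygen, C5 to the carbonyl carbon, and C9 and C4 link the two. In the other partner, `N#C/[CH:1]=[CH:3]/Cl`, the double bond joins C1, which bears the cyano group, to C3, which bears the chlorine.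

Two bonds form, C5-C1 and C2-C3. The carbon bearing the cyano group thus joins the ring carbon beside the carbonyl group, and the carbon bearing the chlorine joins the ring carbon beside the ring oxygen. In the drawing of the product, `N#C[C@@H:1]1[C@@H:3](Cl)[C@@H:2]2[CH:9]=[CH:4][C@H:5]1C(=O)O2`, C4-C9 rises to a double bond, while C5-C4, C9-C2 and C1-C3 each drop to a single bond. The ester group remains as a bridge between C5 and C2. C1, C2, C3 and C5 each keep their one hydrogen and each carry four single bonds in the product.

The energies and bond orders below need their convention. For all that comes, the level is B3LYP-D3(BJ)/def2-SVP in the gas phase, the energies are given in electronic energy and a barrier is counted from the complex of the two partners, unless something else is named. In the same way, bond orders are Wiberg bond orders in the IAO basis.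

How far apart are C5 and C1, and C2 and C3, at a point on the climb? At 27% of the stretch of the path in which the bonds change, the electronic energy at B3LYP-D3(BJ)/def2-SVP in the gas phase is 20.9 kcal/mol above the complex of the two partners, with C5-C1 at 2.45 Å (bond order 0.15), C2-C3 at 2.35 Å (0.18).

Where does the transition state lie? The transition state lies at 47% of the stretch of the path in which the bonds change.

How far have the two forming bonds come at that saddle point? The two forming bonds have made 41% of their change in bond order at the transition state, on average: by that measure (under 40% early, over 60% late) it is central; where it lies on the way, in per cent of the stretch, is another measure.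

How high does the saddle point stand? In the calculation the step has a barrier of 26.1 kcal/mol at B3LYP-D3(BJ)/def2-SVP in the gas phase, in electronic energy, above the complex of the two partners, set beside a barrier of 28.5 kcal/mol at ωB97M-V/def2-TZVP//B3LYP-D3(BJ)/def2-SVP in the gas phase, in electronic energy, above the complex of the two partners. The path runs in one stage.

On the far side of the saddle point, the atoms to look at are again C5 and C1, and C2 and C3. At 98% of the stretch of the path in which the bonds change, the electronic energy at B3LYP-D3(BJ)/def2-SVP in the gas phase is 6.3 kcal/mol below the complex of the two partners, with C5-C1 at 1.76 Å (bond order 0.85), C2-C3 at 1.59 Å (0.94). The path goes on beyond the point at 98% of that stretch: the energy there is still 8.4 kcal/mol above the minimum at the product end of the path. For the step as a whole the calculation finds a -14.7 kcal/mol reaction energy at B3LYP-D3(BJ)/def2-SVP in the gas phase, in electronic energy, between the minima at the two ends of the path. This step's reaction energy is better taken from ωB97M-V/def2-TZVP, which on the same geometries gives -22.3 kcal/mol.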